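Let us look at what we have on the board: `[CH2:6]=[N+:1]=[N-:2].CC(C)(C)[C:9]1=[CH:3]CCC1>>CC(C)(C)[C@:9]12CCC[C@H:3]1[CH2:6][N:1]=[N:2]2`. A tert-butyl group sits on C9, one end of the double bond in a ring of five carbons, and C3 at the other end carries a single hydrogen. On the diazo side, C6 is a methylene end, N1 in the middle bears the formal positive charge and N2 at the terminus bears the formal negative one. As drawn, C6-C3 forms and N2-C9 forms, so the tert-butyl carbon ends up bonded to nitrogen. C6-N1 drops to a single bond, and so does C3-C9. The step drawn here, read from left to right, is a 1,3-dipolar cycloaddition of a diazo compound to an alkene.

How high is the barrier of this step? From which starting point do we count it, and what do other levels make of the same saddle point?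

We fix a convention first: unless something else is named, barriers are counted from the separated molecules and given in electronic energy, in the gas phase, at ωB97M-V/def2-TZVP//B3LYP-D3(BJ)/def2-SVP. On that convention the calculation arrives at a barrier that comes to 17.6 kcal/mol in electronic energy above the separated molecules at ωB97M-V/def2-TZVP//B3LYP-D3(BJ)/def2-SVP in the gas phase.

Now the starting point. The two partners also form a complex, and that minimum at the reactant end of the path is a zero of its own. Counted from there, the same saddle point carries a barrier that comes to 21.9 kcal/mol in electronic energy above the complex of the two partners at ωB97M-V/def2-TZVP//B3LYP-D3(BJ)/def2-SVP in the gas phase.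

Let us put the two zeros side by side at the level of the geometries. Counted from the complex of the two partners the barrier in electronic energy at B3LYP-D3(BJ)/def2-SVP in the gas phase is 5.6 kcal/mol higher than counted from the separated molecules. One caution: in a basis of this size each partner borrows the other's basis functions once the two are close, which lowers the complex and the transition state by a few kcal/mol against the separated molecules (basis-set superposition).

We keep those geometries and turn to the energies evaluated on them. What does each level give? In the calculation, the barrier in electronic energy above the separated molecules in the gas phase, always with the saddle point and the minima on both sides as optimised at B3LYP-D3(BJ)/def2-SVP, comes to 13.4 kcal/mol at B3LYP-D3(BJ)/def2-SVP, 13.3 kcal/mol at PBE0-D3(BJ)/def2-SVP, 19.8 kcal/mol at ωB97X-D/def2-TZVP and 17.6 kcal/mol at ωB97M-V/def2-TZVP.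

Each of these can be set against the level of the geometry. Take the functional with the same basis set first: from B3LYP-D3(BJ)/def2-SVP to PBE0-D3(BJ)/def2-SVP//B3LYP-D3(BJ)/def2-SVP the barrier, counted from the separated molecules, moves by 0.1 kcal/mol: the two values count as about the same; both barriers are in electronic energy in the gas phase. Now the larger basis set with a different functional: from B3LYP-D3(BJ)/def2-SVP to ωB97X-D/def2-TZVP//B3LYP-D3(BJ)/def2-SVP the barrier, counted from the separated molecules, rises by 6.4 kcal/mol; both barriers are in electronic energy in the gas phase.

What happens when a continuum surrounds the molecules? We have two models for each of two media, and we begin with acetonitrile. The barrier, counted from the separated molecules, moves by 0.9 kcal/mol on the way from the gas phase into a conductor-like polarizable continuum model of acetonitrile, at B3LYP-D3(BJ)/def2-SVP, in electronic energy: the two values count as about the same. The second model gives this: the barrier, counted from the separated molecules, moves by 0.0 kcal/mol on the way from the gas phase into the SMD (solvation model based on density) continuum model of acetonitrile, at B3LYP-D3(BJ)/def2-SVP, in electronic energy: the two values count as about the same.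

Toluene comes next. The barrier, counted from the separated molecules, moves by 0.6 kcal/mol on the way from the gas phase into a conductor-like polarizable continuum model of toluene, at B3LYP-D3(BJ)/def2-SVP, in electronic energy: the two values count as about the same. With its second model, the barrier, counted from the separated molecules, moves by 0.0 kcal/mol on the way from the gas phase into the SMD (solvation model based on density) continuum model of toluene, at B3LYP-D3(BJ)/def2-SVP, in electronic energy: the two values count as about the same.

Where does the step lead, with the new ring closed?

The path shows a -30.6 kcal/mol reaction energy in electronic energy between the minima at the two ends of the path at B3LYP-D3(BJ)/def2-SVP in the gas phase.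

It also shows a -37.3 kcal/mol reaction energy in electronic energy between the minima at the two ends of the path at ωB97M-V/def2-TZVP//B3LYP-D3(BJ)/def2-SVP in the gas phase.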